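The bonds to be made and broken stand in the reaction as drawn, `Fc1cc(F)cc(S[C:9]([O:5][CH2:1][CH:8]=[CH2:7])=[S:2])c1>>Fc1cc(F)cc(S[C:9](=[O:5])[S:2][CH2:7][CH:8]=[CH2:1])c1`: S2-C7 forms and O5-C1 breaks. The step drawn here, read from left to right, is a concerted [3,3] rearrangement of an O-allylic thiono compound to the S-allylic thiolo compound. The reactant is built around C9, a carbon with three heteroatoms on it: S2 by a double bond, O5 by a single bond, and an unlabelled sulfur atom by a single bond. That unlabelled sulfur joins C9 to a phenyl group with two fluorine atoms, each meta to the sulfur. O5 carries the allyl chain, in which C1 is the methylene carbon bound to O5, C8 is the CH carbon, and C7 is the terminal methylene carbon, double-bonded to C8. S2 and C7 are the two ends of the chain of reacting atoms, which runs S2, C9, O5, C1, C8, C7. In the calculation, these six reacting atoms form a ring at the saddle point, lying roughly as in the boat form of cyclohexane. In the product, S2-C7 is the new bond, and S2 now bears the allyl chain through C7. S2-C9 drops to a single bond and C9-O5 rises to a double bond, which makes C9 a carbonyl carbon bearing S2 and the unlabelled sulfur. C1-C8 rises to a double bond and C8-C7 drops to a single bond, which makes C1 the terminal methylene carbon. Gas phase, electronic energies, barriers from the reactant at its lowest located minimum; the geometries come from B3LYP-D3(BJ)/def2-SVP. 31.9 kcal/mol at M06-2X/def2-TZVP, 30.7 kcal/mol at ωB97M-V/def2-TZVP: this step's barrier moves by -1.2 kcal/mol between the two. Over 201 steps of the class, computed alike, that change has a median of -1.1 kcal/mol; its middle eight tenths run from -1.5 kcal/mol to -0.6 kcal/mol: this step lies inside that span. The barrier at ωB97M-V/def2-TZVP of a next step computed alike is estimated by its barrier at M06-2X/def2-TZVP with the class's median added, give or take 0.5 kcal/mol: eight of ten or more of the counted steps lay inside. If nothing is added, this step's barrier at M06-2X/def2-TZVP is 1.2 kcal/mol off the one at ωB97M-V/def2-TZVP; the sum with the median, 30.8 kcal/mol, is 0.1 kcal/mol off, within the allowance. This step is not among the 201 steps counted.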